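The ring of atoms in which the bonds change stands in the labels of the reaction as drawn: `[N-:1]=[N+:7]=[O:5].CC(=O)O[CH:2]=[C:9](C)C>>CC(=O)O[C@@H:2]1[N:1]=[N:7][O:5][C:9]1(C)C`. As drawn, from left to right, this step is a 1,3-dipolar cycloaddition of nitrous oxide to an alkene.

At the saddle point the reacting atoms N1, N7, O5, C9 and C2 form a ring of five atoms. Three of them belong to nitrous oxide, `[N-:1]=[N+:7]=[O:5]`, an unbranched chain of three atoms. N1 stands at one end with a formal negative charge, N7 stands in the middle with a formal positive charge and a double bond to each neighbour, and O5 stands at the other end. The other two belong to the alkene `CC(=O)O[CH:2]=[C:9](C)C`, whose double bond joins C2 to C9. C2 bears one hydrogen and the single-bonded oxygen of an acetate group, and the alkene is an enol ester. C9 bears two methyl groups and no hydrogen. The reaction as drawn pairs the ends of the chain with the ends of the alkene in one way: O5 meets C9, the carbon with the two methyl groups, and N1 meets C2, the carbon with the acetate group.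

Two bonds form, O5-C9 and N1-C2. O5-N7 drops to a single bond. C9-C2 drops to a single bond. N1-N7 is drawn as a double bond on both sides of the arrow. The acetate group and the two methyl groups stay on their carbons.

The product, `CC(=O)O[C@@H:2]1[N:1]=[N:7][O:5][C:9]1(C)C`, holds a new five-membered ring of two nitrogen atoms, one oxygen atom and two carbon atoms. C2 now bears N1, its hydrogen and the acetate oxygen, and it is drawn as a stereocentre. C9 now bears O5 and both methyl groups. The product is drawn free of formal charges.

B3LYP-D3(BJ)/def2-SVP for energies, geometries and harmonic frequencies alike, ideal gases at 298.15 K and 1 atm each; in this class two molecules meet at the saddle point, and barriers count from the separated molecules. From electronic to Gibbs free energy a barrier adds three changes: zero-point energy, thermal enthalpy, and entropy times minus the temperature. In electronic energy 24.8 kcal/mol, in free energy 36.5 kcal/mol: this reaction's correction comes to +11.7 kcal/mol. The entropy term alone comes to +11.8 kcal/mol: at the saddle point two molecules move as one unit, and free motion has turned into vibration. Four in five of 76 counted reactions of the class show a correction from +11.7 kcal/mol to +12.3 kcal/mol, median +12.0 kcal/mol; here it lies at the lower end of that range. Adding 12.0 kcal/mol to the electronic barrier of each of these reactions gave the one in free energy to within 0.3 kcal/mol in at least four cases in five: the margin to keep. 24.8 kcal/mol plus 12.0 kcal/mol makes 36.8 kcal/mol; computed: 36.5 kcal/mol; the gap, 0.3 kcal/mol, lies inside the margin.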